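Start with what the forecaster could see, and what it could not. It saw this step, drawn with labels: `CC(C)(C)[c:8]1[n:5][n:6][cH:1][n:9][n:7]1.C[C:2]#[CH:3]>>CC(C)(C)[C@:8]12[N:5]=[N:6][C@H:1]([N:9]=[N:7]1)[C:2](C)=[CH:3]2`. It saw no energy, no length and no charge from any calculation.

As drawn, from left to right, this step is a Diels-Alder reaction of an azine with an alkyne.

Partner A is `CC(C)(C)[c:8]1[n:5][n:6][cH:1][n:9][n:7]1`, which bears C1, N5, N6, N7, C8 and N9, and partner B is `[CH:3]#[C:2]C`, which bears C2 and C3. Partner A is a six-membered ring of four nitrogen atoms and two carbon atoms; C8 bears a tert-butyl group and C1 a hydrogen. Partner B is a triple bond between C2 and C3, with a methyl group on C2 and a hydrogen on C3. Two bonds form, C8-C3 and C1-C2. The link between C2 and C3 is drawn as a double bond in the product, and each of N5-N6 and N7-N9 rises to a double bond.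

What could be reasoned from that drawing alone? The forecaster reasoned that a tert-butyl group would do nothing to lower the empty orbital of the ring. It thought that propyne would be a weak donor. The forecaster concluded that neither partner would be strongly activated, and it guessed its barrier from that. For the two forming bonds, it reasoned that C1 would be the more electrophilic ring carbon. The forecaster thought that the methyl group would push electron density toward C3 and would leave C2 the less nucleophilic end. It expected the tert-butyl group on C8 to hinder the approach of C3. Both effects should bring C1-C2 further along, and C8-C3 should stay long. Both distances should remain far above a full single bond and the ring should only begin to pucker, so the forecaster expected an early transition state.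

Each of these claims now needs its number. Before any energy counts, its terms have to be fixed: here the level is B3LYP-D3(BJ)/def2-SVP in the gas phase, energies are told in electronic energy and a barrier is measured from the separated molecules, save where something else is named.

What does it cost to bring the partners into the shape of the saddle point? The calculation needs 19.2 kcal/mol of electronic energy to distort partner A into its transition-state shape at B3LYP-D3(BJ)/def2-SVP in the gas phase. Partner B requires 11.0 kcal/mol of electronic energy to distort partner B into its transition-state shape at B3LYP-D3(BJ)/def2-SVP in the gas phase. And what do the two distorted partners offer in return? Between them stands an electronic interaction energy of -16.1 kcal/mol between the two distorted partners at the transition state at B3LYP-D3(BJ)/def2-SVP in the gas phase. How high, then, is the step? The climb comes out as a 14.1 kcal/mol barrier at B3LYP-D3(BJ)/def2-SVP in the gas phase, in electronic energy, above the separated molecules. The blind forecast of 21.0 kcal/mol for the barrier in electronic energy above the separated molecules at B3LYP-D3(BJ)/def2-SVP in the gas phase was 6.9 kcal/mol too high. Between the two ends of the step stands a reaction energy of -39.8 kcal/mol at B3LYP-D3(BJ)/def2-SVP in the gas phase, in electronic energy, between the separate, relaxed molecules of the two sides.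

Where do the forming bonds stand at the saddle point? The optimised structure has C8-C3 at 2.16 Å at the transition state, with C8-C3 at 1.49 Å at the product end of the path to compare. The blind forecast of 2.38 Å for C8-C3 at the transition state was 0.22 Å too long. The second new bond needs the same check, and the computed geometry has C1-C2 at 2.21 Å, with C1-C2 at 1.50 Å at the product end of the path to compare. The blind forecast of 2.18 Å for C1-C2 at the transition state was 0.03 Å too short, which counts as a hit.

Lengths alone leave open how the electrons are shared, and that takes two further terms: charges are IAO charges and bond orders are Wiberg bond orders in the IAO basis. Which pair of frontier orbitals lies closer? The gap from the HOMO of partner A to the LUMO of partner B, 7.7 eV, is larger than the gap from the HOMO of partner B to the LUMO of partner A, 4.3 eV. Does charge really pass between the partners at the saddle point? Partner A has taken up 0.10 e of charge at the transition state, and partner B has given up 0.10 e of charge at the transition state.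

How far have the forming bonds come? The saddle point carries a bond order of 0.33 for C8-C3 at the transition state beside a bond order of 0.29 for C1-C2. The ring has to be checked as well, and there the calculation shows a bond order of 1.59 for N5-N6 and a bond order of 1.23 for C8-N5. The two forming bonds have made 31% of their change in bond order on average. Does one of the two bonds get there on its own? C8-C3 and C1-C2 are about equally far along at the transition state. What remains is the shape of the path: the path runs in one stage. The blind forecast that the transition state would be early holds: this is an early transition state.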